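Read against `CC(=O)O[C@@H:5]1[C:9](=O)[CH:7]=[C:2]1c1ccccc1>>CC(=O)O/[CH:5]=[C:2](/c1ccccc1)[CH:7]=[C:9]=O`, the one bond that has to be broken is C9-C5. No bond has to be made between atoms that were apart. As drawn, from left to right, this step is an electrocyclic ring opening of a cyclobutenone to a vinylketene.

The reactant `CC(=O)O[C@@H:5]1[C:9](=O)[CH:7]=[C:2]1c1ccccc1` has a four-membered carbon ring of C5, C9, C7 and C2. C9 is the ring carbonyl carbon, bonded to C5 and C7. C7 carries one hydrogen and stands in the ring double bond with C2. C2 carries the phenyl group and is bonded to C5, which closes the ring. C5 is the one saturated ring atom: it bears a hydrogen and the oxygen of an acetate ester, and it is a stereocentre as drawn. The phenyl group and the acetate group lie outside the ring, and none of their bonds stands among those that change.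

When C9-C5 breaks, the ring opens. Three other connections remain in place between their atoms and change their order: C7-C2 drops to a single bond, while C9-C7 and C2-C5 each rise to a double bond.

The product `CC(=O)O/[CH:5]=[C:2](\[CH:7]=[C:9]=O)c1ccccc1` is an open chain with two new double bonds. C9 now bears its oxygen and C7 through double bonds, which makes up the ketene end of the chain. C7 still carries its hydrogen, C2 its phenyl group, and C5 its hydrogen and acetate oxygen, and C5 has ceased to be a stereocentre. Across C2-C5 the acetate oxygen stands cis to C7 and trans to the phenyl group.

Both barriers count from the reactant at its lowest located minimum, at B3LYP-D3(BJ)/def2-SVP in the gas phase, with geometries and harmonic frequencies of that level; in this class one molecule passes through the saddle point. Zero-point energy is what a molecule's vibrations keep at absolute zero; a barrier takes in its change from starting point to saddle point. The barrier goes from 33.8 kcal/mol in electronic energy to 31.7 kcal/mol with zero-point energy: by -2.1 kcal/mol. In the 606 reactions counted for this class the median correction is -1.7 kcal/mol, four in five from -1.9 kcal/mol to -1.5 kcal/mol. Among these reactions a correction of -1.7 kcal/mol brought the electronic barrier to the one with zero-point energy, within a margin of 0.2 kcal/mol, in at least four cases in five. For this reaction the median correction gives 32.1 kcal/mol, the computed barrier 31.7 kcal/mol: a gap of 0.4 kcal/mol, outside the margin.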